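For `[CH:1]#[N+:2][NH-:9].CO/[CH:8]=[CH:6]/C>>CO[C@H:8]1[NH:9][N:2]=[CH:1][C@@H:6]1C`, which bonds have to be made and broken between the labelled atoms, and what does each reacting atom bear?

The step drawn here, read from left to right, is a 1,3-dipolar cycloaddition of a nitrile imine to an alkene.

Two bonds have to be made. C1-C6 joins the carbon end of the nitrile imine to C6, the alkene carbon that bears the methyl group. N9-C8 joins the nitrogen end of the nitrile imine to C8, the alkene carbon that bears the methoxy group. None of the drawn bonds has to be broken outright. C1-N2 drops from a triple bond to a double bond, and C6-C8 drops to a single bond. N2-N9 is drawn as a single bond on both sides of the arrow.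

The nitrile imine `[CH:1]#[N+:2][NH-:9]` is a chain of three heavy atoms. C1 carries one hydrogen and is joined to N2 by the triple bond. N2 carries the formal positive charge and no hydrogen. N9 carries the formal negative charge and one hydrogen. The alkene `CO/[CH:8]=[CH:6]/C` has its double bond between C6 and C8. C8 carries one hydrogen and the oxygen of the methoxy group, and C6 carries one hydrogen and the methyl group. These two groups are drawn trans across the double bond.

The product `CO[C@H:8]1[NH:9][N:2]=[CH:1][C@@H:6]1C` is neutral and holds a new ring of five atoms: C1, N2, N9, C8 and C6. In it C8 bears the methoxy group and one hydrogen, C6 bears the methyl group and one hydrogen, and both are drawn as stereocentres. N9 bears its hydrogen, C1 bears its hydrogen, and N2 bears none.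

Counted from the separated molecules; in this class two molecules meet at the saddle point; all at B3LYP-D3(BJ)/def2-SVP in the gas phase, the geometries and harmonic frequencies too. The energy that vibrations keep at absolute zero, the zero-point energy, differs between starting point and saddle point: that difference is added. A correction of +1.3 kcal/mol leads from 6.6 kcal/mol in electronic energy to 7.9 kcal/mol with zero-point energy. Four in five of 176 counted reactions of the class show a correction from +0.8 kcal/mol to +1.6 kcal/mol, median +1.4 kcal/mol. What to try on a further reaction of the class: add 1.4 kcal/mol, allow a margin of 0.6 kcal/mol; at least four cases in five stayed inside that. This reaction's own sum, 8.0 kcal/mol, misses the computed 7.9 kcal/mol by 0.1 kcal/mol: inside the margin.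

How often such an estimate holds was counted on some computed cases of the class; for further cases it may hold less often.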